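The first molecule, `CC[c:8]1[cH:7][cH:2][cH:5]o1`, is a five-membered ring with one oxygen and four carbons. C8 carries an ethyl group and is bonded to the ring oxygen. C5, on the other side of that oxygen, carries a hydrogen, as do C2 and C7. The second molecule, `C[N:6]=[O:3]`, is a methyl group on N6, which is double-bonded to O3.

Which bonds must change to reach `CC[C@@:8]12[CH:7]=[CH:2][C@@H:5](O1)[N:6](C)[O:3]2`? C5-N6 forms and C8-O3 forms. C2-C7 rises to a double bond, and N6-O3 drops to a single bond. The reacting atoms make a ring of six at the transition state, which is endo.

How high should the climb be? The forecaster reasoned that the weak, polarised nitrogen-oxygen double bond would react eagerly. It reasoned that the delocalisation of the ring would have to be given up on the way, and that uneven bond formation would make up for this only in part. For the reaction energy, the forecaster argued that two new single bonds would be set against that weak double bond and the lost stabilisation of the ring, with a bridged product as a further cost.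

A convention comes next: barriers are counted from the separated molecules; unless something else is named they are given in electronic energy, in the gas phase, at ωB97M-V/def2-TZVP//B3LYP-D3(BJ)/def2-SVP. The saddle point then stands for a 16.2 kcal/mol barrier in electronic energy above the separated molecules at ωB97M-V/def2-TZVP//B3LYP-D3(BJ)/def2-SVP in the gas phase. The blind forecast of 15.0 kcal/mol for the barrier in electronic energy above the separated molecules at ωB97M-V/def2-TZVP//B3LYP-D3(BJ)/def2-SVP in the gas phase was 1.2 kcal/mol too low, which counts as a hit.

What lies on the product side? The adduct corresponds to a reaction energy in electronic energy between the separate, relaxed molecules of the two sides at ωB97M-V/def2-TZVP//B3LYP-D3(BJ)/def2-SVP in the gas phase that comes to -9.5 kcal/mol. On this energy, the blind forecast of -8.0 kcal/mol for the reaction energy in electronic energy between the separate, relaxed molecules of the two sides at ωB97M-V/def2-TZVP//B3LYP-D3(BJ)/def2-SVP in the gas phase was 1.5 kcal/mol too high, which counts as a hit.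

What happens when the kind of energy changes? As a start, going from electronic energy to electronic energy with zero-point energy at B3LYP-D3(BJ)/def2-SVP in the gas phase raises the barrier, counted from the separated molecules, by 2.2 kcal/mol. The same saddle point is also a 17.3 kcal/mol barrier in enthalpy above the separated molecules at ωB97M-V/def2-TZVP//B3LYP-D3(BJ)/def2-SVP in the gas phase. With thermal and entropic terms the calculation arrives at a 31.8 kcal/mol barrier in free energy (harmonic, 1 atm) above the separated molecules at ωB97M-V/def2-TZVP//B3LYP-D3(BJ)/def2-SVP in the gas phase.

How are soft vibrations handled? After Grimme, the entropy of each vibration lies between that of a harmonic oscillator and that of a free rotor, closer to the rotor the softer the vibration, while zero-point energy and enthalpy stay harmonic. Treated this way, the step has a 31.9 kcal/mol barrier in free energy (low modes after Grimme, 1 atm) above the separated molecules at ωB97M-V/def2-TZVP//B3LYP-D3(BJ)/def2-SVP in the gas phase.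

What does the standard state do? With the other one the result is a 30.0 kcal/mol barrier in free energy (low modes after Grimme, 1 M) above the separated molecules at ωB97M-V/def2-TZVP//B3LYP-D3(BJ)/def2-SVP in the gas phase.

From where is the count taken? The two molecules form a complex, and from it the step has a 19.6 kcal/mol barrier in electronic energy above the complex of the two partners at ωB97M-V/def2-TZVP//B3LYP-D3(BJ)/def2-SVP in the gas phase. In free energy the computed value is a 24.0 kcal/mol barrier in free energy (harmonic, 1 atm) above the complex of the two partners at ωB97M-V/def2-TZVP//B3LYP-D3(BJ)/def2-SVP in the gas phase. On the geometry's own level, counted from the complex of the two partners the barrier in electronic energy at B3LYP-D3(BJ)/def2-SVP in the gas phase is 5.7 kcal/mol higher than counted from the separated molecules. The depth of the complex is no sharp number here: in a double-zeta basis close partners borrow each other's basis functions, and that lowers both the complex and the transition state by a few kcal/mol against the separated molecules.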